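A: Take the groups around the reacting atoms as drawn in `C[C:4]1=[C:9](C#N)[CH2:6]S[CH2:1]1>>C[c:4]1[c:9](C#N)[cH:6]s[cH:1]1.[H][H]`. H6 sits on C6 and H1 on C1, and both of these ring carbons have sulfur as a neighbour. C6 is bonded to C9, which bears the cyano group; C1 is bonded to C4, which bears the methyl group.

B: So each departing hydrogen stands on a methylene carbon, one bond away from a substituted alkene carbon. What has to change?

A: H6-C6 breaks, C1-H1 breaks, and H6-H1 forms. In the product as drawn, C6-C9 and C4-C1 gain double-bond character, and C9-C4 drops to a single bond. Sulfur stays in the ring, which has five atoms on both sides.

A: The step drawn here, read from left to right, is a loss of dihydrogen from a five-membered ring (a 1,4-elimination across the ring).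

B: At which level of theory was the geometry of its saddle point found?

A: The saddle point and the minima on both sides were optimised at B3LYP-D3(BJ)/def2-SVP. The other two levels are single points on those geometries.

B: Two open questions, then. How high is the saddle point above the reactant, and how far does that number differ from one level to the next?

A: For the energies, what follows is electronic energy at B3LYP-D3(BJ)/def2-SVP in the gas phase, with each barrier counted from the reactant at its lowest located minimum, wherever nothing else is named.

B: What does each single point do to the barrier? Take the first of them.

A: Set against B3LYP-D3(BJ)/def2-SVP, M06-2X/6-311+G(d,p)//B3LYP-D3(BJ)/def2-SVP raises the barrier, counted from the reactant at its lowest located minimum, by 5.8 kcal/mol; both barriers are in electronic energy in the gas phase.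

B: And the second single point?

A: Set against B3LYP-D3(BJ)/def2-SVP, ωB97X-D/def2-SVP//B3LYP-D3(BJ)/def2-SVP raises the barrier, counted from the reactant at its lowest located minimum, by 5.4 kcal/mol; both barriers are in electronic energy in the gas phase.

B: Those are the shifts. What are the barriers themselves?

A: Written out level by level, the barrier in electronic energy above the reactant at its lowest located minimum in the gas phase, always with the saddle point and the minima on both sides as optimised at B3LYP-D3(BJ)/def2-SVP, comes to 60.8 kcal/mol at B3LYP-D3(BJ)/def2-SVP, 66.6 kcal/mol at M06-2X/6-311+G(d,p) and 66.2 kcal/mol at ωB97X-D/def2-SVP.

B: Now the two sides of the step: the ring with both hydrogens on one side, the new ring and dihydrogen on the other. What separates them?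

A: The calculation gives a reaction energy of 16.7 kcal/mol in electronic energy between the separate, relaxed molecules of the two sides at B3LYP-D3(BJ)/def2-SVP in the gas phase. The first single point yields a reaction energy of 18.5 kcal/mol in electronic energy between the separate, relaxed molecules of the two sides at M06-2X/6-311+G(d,p)//B3LYP-D3(BJ)/def2-SVP in the gas phase. The second single point yields a reaction energy of 20.4 kcal/mol in electronic energy between the separate, relaxed molecules of the two sides at ωB97X-D/def2-SVP//B3LYP-D3(BJ)/def2-SVP in the gas phase.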